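At the reactant end of the path, before any bond has started to change, what molecule stands there? It is `C[Si](C)(C)[C:2]1=[CH:6][CH:9]=[CH:1][C@@H:8]1[SiH3:3]`, a cyclopentadiene ring with two silicon groups on neighbouring carbons. The other end of the path holds `C[Si](C)(C)[C@@:2]1([SiH3:3])[CH:6]=[CH:9][CH:1]=[CH:8]1`, the same kind of ring with both silicon groups on one carbon. The step drawn here, read from left to right, is a [1,5]-sigmatropic shift of a silyl group around a cyclopentadiene ring.

How is the reactant ring built? Five carbons make it up, and read round the ring they run C2, C6, C9, C1, C8 and back to C2. Double bonds join C2 to C6 and C9 to C1. C8 is the one ring carbon without a double bond. It holds a hydrogen and the silyl group, whose silicon is Si3 and which carries three hydrogens.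

What stands on the reacting atoms and next to them? C2 bears the trimethylsilyl group and no hydrogen. C8, its neighbour in the ring, bears the hydrogen and Si3. C6, on the other side of C2, bears one hydrogen. So does C1, on the other side of C8, and so does C9, which lies between C6 and C1.

Which bonds to silicon change? Si3-C8 breaks and Si3-C2 forms, and Si3 keeps its three hydrogens. The silyl group thus moves from C8 to the neighbouring ring carbon, the one that already holds the trimethylsilyl group.

What becomes of the double bonds? C2-C6 drops to a single bond, and C9-C1 drops to a single bond. C8-C1 rises to a double bond, and C6-C9 rises to a double bond. The ring still has two double bonds, now between C6 and C9 and between C1 and C8.

What does the product carry at these atoms? C2 is now the ring carbon without a double bond, and the trimethylsilyl group and the silyl group both stand on it. C8 keeps its hydrogen and has no silicon group left. C6, C9 and C1 each keep their hydrogen. The trimethylsilyl group stands on C2 at both ends of the path, and none of its own bonds changes.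

At B3LYP-D3(BJ)/def2-SVP in the gas phase: electronic energies, counted from the minimum at the reactant end of the path; a bond's progress is the share made of its change in Wiberg bond order between the path's two ends. 12.5 kcal/mol is the barrier, -3.8 kcal/mol the reaction energy. The saddle point has Si3-C2 at 2.18 Å (bond order 0.40) and Si3-C8 at 2.11 Å (bond order 0.47).

There the two forming and breaking bonds have come 45% of their way on the mean; in its class, 152 steps computed alike, the median is 51% and eight of ten lie between 49% and 54%: this step lies under the lower end of that span. Halved at the median of their reaction energies, +1.4 kcal/mol, these steps show a median of 50% at the saddle points of the half with the lower reaction energies and of 52% in the other half: in this class the bonds have come less far at the saddle points of the steps with the lower reaction energies; this step is of the half with the lower reaction energies. Taken class by class, 87 classes computed alike: the classes' saddle points lie at a median of 27% in the third with the most downhill median reaction energies (-107.9 kcal/mol to -31.5 kcal/mol), 39% in the middle third, 51% in the third at the uphill end (-9.5 kcal/mol to +39.7 kcal/mol); this step's class, at +1.4 kcal/mol, belongs to the last third; for related steps textbooks know this direction, the more downhill the earlier the saddle point, as the Hammond postulate. Eight of ten or more of the steps of this step's class keep within 3 points of its median; allow for as much on a next step of the class; less far the lower that next step's reaction energy.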